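What happens to the two protons in `CC(C)(C)O[C@:6](Oc1ccccc1)([N@@H+:4](Cc1cc2cc(NC(=O)c3ccccc3Br)cnc2[nH]1)C(C)(C)C)[O-:2].c1cc[c:9]([nH:11]c1)=[O:5]>>C(c1c(Br)cccc1)(Nc1cnc2[nH]c(cc2c1)C[N:4]([C@@:6]([OH:2])(Oc1ccccc1)OC(C)(C)C)C(C)(C)C)=O.c1[c:9]([OH:5])[n:11]ccc1`, and how high does the barrier lie?

On seeing these structures the forecaster pictured the pyridone as a two-handed shuttle lying across the substrate. It reasoned that H11 should go from N11 to O2 and that O5 should take H4 from N4, in one concerted but uneven motion. The forecaster argued that the separated charges should be very costly, so removing them should be strongly favourable. That gain was expected to outweigh the less favourable tautomer of the shuttle. The forecaster concluded that the step should be an easy one, with an early transition state. It judged the alkoxide oxygen to be the strongest base present and the ammonium group to be a strong acid. It expected both protons to be in flight, with H11 further advanced toward O2 than H4 toward O5. The forecaster reasoned that O5 should turn basic only once the ring lost its nitrogen proton, so H4 should stay closer to N4 than to O5. That picture should give a clearly stretched N11-H11 and an H4-O5 contact some way from a finished bond.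

Now let us turn to the calculation.

In kind, the step is a proton relay via 2-pyridone which converts a zwitterionic tetrahedral adduct into the neutral one.

Read the drawing carefully. In the substrate, C6 bears O2 with its negative charge, and also N4 with its positive charge and H4. In the pyridone, N11 bears H11 and C9 bears O5. Two bonds form, O2-H11 and H4-O5, and two break, N4-H4 and N11-H11.

A neural network potential named OrbMol v2 provided both energies and geometries. The scale is gas-phase electronic energy, from the reactant-side minimum, unless noted; at the reactant end the molecules lie together as a single complex.

This step has a barrier of 9.3 kcal/mol. The blind forecast of 3.0 kcal/mol for the barrier lies 6.3 kcal/mol under the calculated value. The same step carries a reaction energy that comes to 4.0 kcal/mol between the two end minima, where the products lie together as one complex. At this level and between these minima, the guess that removing the charges would make the step favourable did not hold. The path was followed from a single initial conformer.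

Next, the geometry. The reactants show N4-H4 measuring 1.04 Å at the start of the path. The saddle point has an N4-H4 distance of 1.62 Å in the transition state and an O2-H11 distance of 1.31 Å in the transition state. The product shows an O2-H11 distance of 1.00 Å at the product end.

To see how far each bond has changed, we need one more convention: the Wiberg bond orders were taken from GFN2-xTB. For H4, the saddle point has an N4-H4 bond order of 0.15 in the transition structure and an H4-O5 bond order of 0.70. For H11, it has an N11-H11 bond order of 0.52 and an O2-H11 bond order of 0.35. The saddle point thus has H4 ahead, and does not bear out the guess that H11 would be further advanced. Around the heavy atoms it has a C6-O2 bond order of 1.14, an N4-C6 bond order of 0.89 and an O5-C9 bond order of 1.22.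

Two distances remain. Where H4 meets the pyridone oxygen, the product has H4-O5 measuring 0.99 Å at the path's product end, and the saddle point has H4-O5 at 1.04 Å in the transition structure. The guess of 1.40 Å for H4-O5 is 0.36 Å longer than the calculated value. The expectation that H4 would stay closer to N4 than to O5 did not hold. For the proton on the ring nitrogen, the reactants show an N11-H11 length of 1.03 Å in the path's first minimum, and the saddle point shows N11-H11 of length 1.19 Å in the transition state. The forecast of 1.30 Å for N11-H11 is 0.11 Å longer than the calculated value. The potential aims to copy ωB97M-V with def2-TZVPD. To agree with DFT on similar steps, the energy of the saddle point was lowered by three tenths of a kcal/mol.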